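The phenyl member: `CO[C:4]([O:5][CH2:7][C:9](c1ccccc1)=[CH2:2])=[S:8]>>CO[C:4](=[O:5])[S:8][CH2:2][C:9](c1ccccc1)=[CH2:7]`. The 4-pyridyl member: `CO[C:4]([O:5][CH2:7][C:9](c1ccncc1)=[CH2:2])=[S:8]>>CO[C:4](=[O:5])[S:8][CH2:2][C:9](c1ccncc1)=[CH2:7]`.

Taken from left to right as drawn, the one reaction is a [3,3] rearrangement of an O-allylic thiono compound to the S-allylic thiolo compound, drawn as one step and so is the other.

The same six labelled atoms carry the changes in both reactions: S8, C4, O5, C7, C9 and C2. On the left-hand side of each reaction stands one molecule: C4 bears a methoxy group, a double bond to S8 and a single bond to O5, O5 is joined to the methylene carbon C7, C7 is bonded to C9, and C9 has a double bond to the end methylene carbon C2. The right-hand side is also one molecule, made of the same atoms. S8-C2 is the new bond there, and O5-C7 is gone. C4-O5 rises to a double bond and S8-C4 drops to a single bond, while C7-C9 rises to a double bond and C9-C2 drops to a single bond. The one group that is changed is the ring on C9: a phenyl ring in the phenyl member, a 4-pyridyl ring in the 4-pyridyl member. It sits directly on an atom whose bonds change, on each side: on the left-hand side C9 holds it beside the double bond to C2, on the right-hand side beside the double bond to C7. The ring nitrogen of the 4-pyridyl member stands further off, opposite the ring carbon bonded to C9, and the phenyl member has a carbon at that position.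

Gas phase and electronic energy are common to the four reaction energies; one definition serves both members: right-hand side less left-hand side, taken between the reactant and the product, each at its lowest located minimum; which member has the lower, that is the more negative, reaction energy is said only for differences above 1.0 kcal/mol; reactants and products keep the structures optimised at B3LYP-D3(BJ)/def2-SVP, at whichever level their energy is computed.

At B3LYP/def2-SVP, -13.2 kcal/mol is computed as the reaction energy of the phenyl member, -17.1 kcal/mol as that of the 4-pyridyl member; the two differ by 3.9 kcal/mol, with the 4-pyridyl member the lower.

For the reaction energy at B3LYP-D3(BJ)/def2-SVP the calculation returns -15.3 kcal/mol for the phenyl member and -17.9 kcal/mol for the 4-pyridyl member: the 4-pyridyl member is lower in reaction energy by 2.6 kcal/mol.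

On paper, the 4-pyridyl member's reaction forwards and the phenyl member's backwards add up to an exchange, whose energy is the 4-pyridyl member's reaction energy less the phenyl member's.

The step from B3LYP/def2-SVP to B3LYP-D3(BJ)/def2-SVP changes the reaction energy of the phenyl member by -2.1 kcal/mol and that of the 4-pyridyl member by -0.8 kcal/mol; the difference reads -3.9 kcal/mol at B3LYP/def2-SVP and -2.6 kcal/mol at B3LYP-D3(BJ)/def2-SVP and so changes by 1.3 kcal/mol.

For 143 pairs from 121 reactions of the class, 1.1 kcal/mol is the median size of a difference's change, 1.0 kcal/mol that of a reaction energy's shift; in eight pairs out of ten the change is 2.0 kcal/mol or less; 73 pairs can be ranked at B3LYP/def2-SVP, and at B3LYP-D3(BJ)/def2-SVP the ranking is unchanged in 40, reversed in 3 and lost, as too close, in 30; this pair was itself counted.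

For one more pair from the class, take the difference at B3LYP-D3(BJ)/def2-SVP to be its value at B3LYP/def2-SVP: within 2.0 kcal/mol of that value eight times out of ten; the lower member stays the lower in 40 of 73 pairs that can be ranked; here the difference is no steadier than a single reaction energy, whose median shift is 1.0 kcal/mol against 1.1 kcal/mol; the accuracy of either level is not what these counts test.

Held against that rule, this pair's difference changes by 1.3 kcal/mol, within the rule's 2.0 kcal/mol; the 4-pyridyl member stays the lower member, at B3LYP/def2-SVP and at B3LYP-D3(BJ)/def2-SVP.

How often such an estimate holds was counted on some computed cases of the class; for further cases it may hold less often.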